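Let us put the step on the board and read it slowly: `CO[C:8]1=[N:3][C@H:1](c2ccccc2)[CH2:6]1>>CO[C:8](/[N:3]=[CH:1]/c1ccccc1)=[CH2:6]`. C6-C1 breaks. C6-C8 rises to a double bond. N3-C1 rises to a double bond. C8-N3 drops to a single bond. That is the whole of the change in the drawing: one bond is lost, and three others change their order.

Now we look at what carries these changes. The reactant, `CO[C:8]1=[N:3][C@H:1](c2ccccc2)[CH2:6]1`, has a ring of four atoms. The methoxy group stands on C8, the phenyl group stands on C1, and C6 is a methylene carbon joined to both of them. N3 is the remaining ring atom, also joined to C8 and C1. The product, `[CH2:6]=[C:8](/[N:3]=[CH:1]/c1ccccc1)OC`, is an open chain that runs from the methylene end C6 through C8 and N3 to C1, with the methoxy group on C8 and the phenyl group on C1.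

The step drawn here, read from left to right, is a four-electron ring opening of a 1-azetine.

So we have some questions to put. How high is the saddle point between these two structures? From which point on the path do we count that height? If we keep the geometries and change the level, what becomes of the number? And what does a continuum medium do to it?

We fix our terms before we quote anything. Energies are given in electronic energy at ωB97M-V/def2-TZVP//B3LYP-D3(BJ)/def2-SVP in the gas phase, unless something else is named, and a barrier is counted from the reactant at its lowest located minimum.

For this saddle point, the calculation finds a barrier in electronic energy above the reactant at its lowest located minimum at ωB97M-V/def2-TZVP//B3LYP-D3(BJ)/def2-SVP in the gas phase that comes to 33.5 kcal/mol. Next we take the minimum at the reactant end of the path as a starting point of its own. This count yields a barrier in electronic energy above the minimum at the reactant end of the path at ωB97M-V/def2-TZVP//B3LYP-D3(BJ)/def2-SVP in the gas phase that comes to 33.5 kcal/mol.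

Now we leave every geometry where it stands and change only the way we take its energy. On the geometries optimised at B3LYP-D3(BJ)/def2-SVP, the saddle point's and those of the minima on both sides, the barrier in electronic energy above the reactant at its lowest located minimum in the gas phase comes to 28.4 kcal/mol at B3LYP-D3(BJ)/def2-SVP, 33.0 kcal/mol at M06-2X/6-311+G(d,p), 31.2 kcal/mol at PBE0-D3(BJ)/def2-TZVP and 33.5 kcal/mol at ωB97M-V/def2-TZVP.

We can also read two of these as shifts from the level that made the geometries. On the first shift, set against B3LYP-D3(BJ)/def2-SVP, M06-2X/6-311+G(d,p)//B3LYP-D3(BJ)/def2-SVP raises the barrier, counted from the reactant at its lowest located minimum, by 4.6 kcal/mol, both in electronic energy in the gas phase. In the same comparison, set against B3LYP-D3(BJ)/def2-SVP, PBE0-D3(BJ)/def2-TZVP//B3LYP-D3(BJ)/def2-SVP raises the barrier, counted from the reactant at its lowest located minimum, by 2.8 kcal/mol, both in electronic energy in the gas phase.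

Last comes the medium, and we have three continuum models to try. For the first of them, going from the gas phase to a conductor-like polarizable continuum model of toluene at B3LYP-D3(BJ)/def2-SVP, in electronic energy, moves the barrier, counted from the reactant at its lowest located minimum, by 0.4 kcal/mol, which counts as about the same. For the second, going from the gas phase to a conductor-like polarizable continuum model of acetonitrile at B3LYP-D3(BJ)/def2-SVP, in electronic energy, moves the barrier, counted from the reactant at its lowest located minimum, by 0.7 kcal/mol, which counts as about the same. For the third, going from the gas phase to the SMD (solvation model based on density) continuum model of acetonitrile at B3LYP-D3(BJ)/def2-SVP, in electronic energy, raises the barrier, counted from the reactant at its lowest located minimum, by 1.6 kcal/mol.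

Where does the step lead? The step has a reaction energy in electronic energy between the minima at the two ends of the path at B3LYP-D3(BJ)/def2-SVP in the gas phase that comes to -2.1 kcal/mol. The step also has a reaction energy in electronic energy between the minima at the two ends of the path at ωB97M-V/def2-TZVP//B3LYP-D3(BJ)/def2-SVP in the gas phase that comes to 4.4 kcal/mol.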